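`CCC/[C:2](C)=[S+:5]/[O-:8].FC(F)[C:9]#[CH:3]>>CCC[C@:2]1(C)[S:5][O:8][CH:3]=[C:9]1C(F)F`

`C/[C:2](C1OCCO1)=[S+:5]\[O-:8].FC(F)[C:9]#[CH:3]>>C[C@@:2]1(C2OCCO2)[S:5][O:8][CH:3]=[C:9]1C(F)F`

The two reactions shown share their class: either one, taken from left to right as drawn, is a 1,3-dipolar cycloaddition of a sulfine (a thiocarbonyl oxide) to an alkyne.

The two drawings differ at one spot: C2 of the sulfine carries a propyl group in the propyl member and a 1,3-dioxolan-2-yl group in the 1,3-dioxolan-2-yl member. In each member the left-hand side holds two molecules. One is the sulfine, with C2 double-bonded to S5, O8 attached to S5, a formal plus charge on S5 and a formal minus charge on O8. The other is a terminal alkyne, with C9 triple-bonded to C3 and a difluoromethyl group on C9. The right-hand side holds one neutral molecule, a five-membered ring running C2, S5, O8, C3, C9 and back to C2. Two new bonds close that ring: C2-C9 forms and O8-C3 forms. C2-S5 drops to a single bond, and C9-C3, triple on the left, is a double bond on the right. The formal charges on S5 and O8 are gone. No pair of bonded atoms comes apart in the drawing. The changed group stands directly on C2 on both sides, an atom whose bonds change: on the left at the end of the C2-S5 double bond, on the right on a ring atom that holds the new C2-C9 bond.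

Reactants and products keep the structures optimised at B3LYP-D3(BJ)/def2-SVP, at whichever level their energy is computed; what is compared throughout is the electronic reaction energy in the gas phase; right-hand side less left-hand side, taken between the separate, relaxed molecules of the two sides: that is either member's reaction energy; lower means more negative or less positive, and a lower member is named only where the two differ by more than 1.0 kcal/mol.

At B3LYP/def2-SVP the reaction energy of the propyl member is -58.1 kcal/mol and that of the 1,3-dioxolan-2-yl member -62.1 kcal/mol; the difference comes to 4.0 kcal/mol, and the lower value belongs to the 1,3-dioxolan-2-yl member.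

At B3LYP-D3(BJ)/def2-SVP the propyl member shows a reaction energy of -66.0 kcal/mol, the 1,3-dioxolan-2-yl member one of -69.9 kcal/mol: the 1,3-dioxolan-2-yl member is lower in reaction energy by 3.9 kcal/mol.

The difference, the 1,3-dioxolan-2-yl member's reaction energy less the propyl member's, is itself a reaction energy: that of a formal exchange, the 1,3-dioxolan-2-yl member's reaction run forwards and the propyl member's run backwards.

The propyl member's reaction energy shifts by -7.9 kcal/mol between B3LYP/def2-SVP and B3LYP-D3(BJ)/def2-SVP; the 1,3-dioxolan-2-yl member's shifts by -7.8 kcal/mol; that takes the difference from -4.0 kcal/mol to -3.9 kcal/mol: a change of 0.1 kcal/mol.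

From 461 reactions of this class 566 pairs were formed and counted: by size, reaction energies shift by 8.4 kcal/mol in the median and differences change by 0.7 kcal/mol; eight in ten differences change by no more than 1.3 kcal/mol; for the 429 pairs that can be ranked at B3LYP/def2-SVP, the ranking at B3LYP-D3(BJ)/def2-SVP is the same in 390, reversed in 1 and too close to call in 38; this pair was itself counted.

For a pair of the class that was not counted, the difference at B3LYP/def2-SVP serves as the estimate at B3LYP-D3(BJ)/def2-SVP, to within 1.3 kcal/mol eight times out of ten; the lower member stays the lower in 390 of 429 pairs that can be ranked; one reaction energy alone shifts by 8.4 kcal/mol in the median, at least double the 0.7 kcal/mol of a difference; agreement between the two settings is counted; the accuracy of either level is a separate matter.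

In this pair the difference changes by 0.1 kcal/mol, within the rule's 1.3 kcal/mol; the 1,3-dioxolan-2-yl member stays the lower member, at B3LYP/def2-SVP and at B3LYP-D3(BJ)/def2-SVP.

How often such an estimate holds was counted on some computed cases of the class; for further cases it may hold less often.

Oxidised sulfur needs a larger basis than def2-SVP. B3LYP-D3(BJ)/def2-SVP puts the reaction energies too low: on the same geometries ωB97M-V/def2-TZVP gives -53.3 kcal/mol for the propyl member and -57.0 kcal/mol for the 1,3-dioxolan-2-yl member.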